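How high is the barrier when one aromatic ring swings past the ring it is joined to? We turn to the board and read each drawing before we touch any energy. Behind the energies and coordinates stands a neural network potential, OrbMol v2. We put up the first structure now: compound P, `O=C(O)COc1c[cH:5][c:1]2c(o[n:7][c:2]2-[c:3]2[c:6](F)ccc(F)[cH:8]2)c1Cl`. The bond we follow is C2-C3, a single bond between aromatic carbons. C2 sits in a benzisoxazole whose benzene half carries a chlorine and an oxyacetic acid chain, and C3 sits in a difluorophenyl ring. Of the four atoms beside the axis of compound P, C6 bears a fluorine, C8 bears a hydrogen, C1 belongs to a fused ring and N7 is bare. In the flat form of compound P C1 lines up with C8, and N7 with C6. Before the turn the angle between the two ring planes of compound P is about 45°, at the saddle point 0°, after the turn about 45°.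

Next comes compound Q, `O=c1n(CCCCN2CC=C(c3c[nH]c4ccc(F)cc34)CC2)[c:9](=[O:10])[c:15](-[c:16]2[cH:11]ccc[c:12]2[F:14])[c:13]2ccccn12`. Here we follow C16-C15. C16 sits in a fluorophenyl ring, and C15 sits in a pyridopyrimidinedione, a fused pair of rings that share a nitrogen. The ring nitrogen between the carbonyl carbons carries a butyl chain, and at the end of that chain we find a tetrahydropyridine bearing a fluoroindole. Next to the axis of compound Q, C12 bears a fluorine, C11 bears a hydrogen, C13 belongs to a fused ring and C9 bears a carbonyl oxygen. At the transition state C12 of compound Q faces C9 and C11 faces C13. At the saddle point the angle between the two ring planes of compound Q comes to 4°; it is about 70° before the turn and about 70° after the turn.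

The last structure is compound R, `CC(C)(C)[CH2:24][c:22]1c(C(=O)c2ccc(Cl)cc2)c(N)[s:19][c:20]1-[c:17]1[c:18](F)cc(F)c[cH:23]1`. We follow C20-C17, which joins a thiophene to a difluorophenyl ring. Around the thiophene we also find an amino group on the carbon bonded to S19 and a para-chlorobenzoyl group on the carbon beside it. Of the four atoms beside the axis of compound R, S19 is bare, C22 bears a methylene carbon, C23 bears a hydrogen and C18 bears a fluorine. That methylene carbon leads on to a tertiary butyl group. In the flat form of compound R C22 lines up with C23, and S19 with C18. Before the turn the twist of one ring against the other of compound R is about 55°, at the saddle point 3°, after the turn about 60°.

We now stand back and look at all the drawings together. In each the step is the passage of two linked aromatic rings through a common plane. How do the barriers rank from one structure to the next? Counting starts at the starting form, with gas-phase electronic energy. Our first entry is a climb of 2.6 kcal/mol to the saddle point for compound P. A single starting conformer stands behind each barrier. Where C1 of compound P passes C8, H5···H8 closes to 1.90 Å at the saddle point. The board then carries a saddle point 22.8 kcal/mol above the start for compound Q. Where C12 of compound Q passes C9, the nearest approach is F14···O10 at 2.45 Å. We add a saddle point 8.8 kcal/mol above the start for compound R. On the edge where C22 of compound R faces C23, the closest contact at the transition state is H24···H23 at 1.72 Å. The barriers rise in the order compound P, compound R, compound Q. End minus start of compound P comes to 0.1 kcal/mol, and the two count as level. The end of compound Q lies at 0.1 kcal/mol against the start, which counts as level. The end of compound R lies at 0.4 kcal/mol against the start, which counts as level. We add a pair of notes beside the ranking. One saddle point was located per molecule, and others may exist. Beside the energies we also write their origin. The potential imitates ωB97M-V with def2-TZVPD. A last look across the drawings finishes the board. The molecules differ in more than the groups next to the axis.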